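The bonds to account for in `COC(=O)[C@:8]12C[C@](C)(C(F)(F)F)[C@H:5]([CH:4]=[CH:1]1)[O:7][C:3]2=O>>COC(=O)[C:8]1=[CH:1][CH:4]=[CH:5][C@@](C)(C(F)(F)F)C1.O=[C:3]=[O:7]` are C8-C3 and C5-O7: both break, and no new bond joins atoms that were apart. As drawn, from left to right, this step is a retro-Diels-Alder loss of carbon dioxide from the bicyclic adduct of a 2-pyrone and an alkene.

What is the starting molecule? The reactant `COC(=O)[C@:8]12[CH:1]=[CH:4][C@H:5]([O:7][C:3]1=O)[C@@](C)(C(F)(F)F)C2` has two bridgehead carbons, C8 and C5, and three bridges run between them. One bridge is the alkene, with C1 attached to C8 and C4 attached to C5. Another is the lactone unit: C3, with its carbonyl oxygen, is attached to C8, and O7 is attached to C5. The remaining bridge is two carbons long, a methylene group on C8 and a quaternary carbon on C5.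

What stands on the reacting atoms? C8 carries a methyl ester group and has no hydrogen. C5 carries one hydrogen, and C1 and C4 carry one hydrogen each. C3 has no hydrogen: its three partners are C8, O7 and the carbonyl oxygen. The quaternary carbon next to C5 carries a methyl group and a trifluoromethyl group, and the methylene group lies between that carbon and C8.

What leaves? C3 and O7 depart with the carbonyl oxygen as `O=[C:3]=[O:7]`. O7-C3 rises to a double bond, and this small molecule takes nothing else from the bicycle.

What remains? The remainder is `COC(=O)[C:8]1=[CH:1][CH:4]=[CH:5][C@@](C)(C(F)(F)F)C1`, a six-membered ring made up of C8, C1, C4, C5, the quaternary carbon and the methylene carbon. C8-C1 rises to a double bond, C4-C5 rises to a double bond, and C1-C4 drops to a single bond. The ring thus has two double bonds joined through C1-C4. The methyl ester group now stands on a doubly bonded C8, and C5 keeps its hydrogen as an alkene carbon. The quaternary carbon, with its methyl and trifluoromethyl groups, and the methylene group are drawn the same on both sides.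

One question is left for the path that joins these two ends: at its saddle point, how far have C8-C3 and C5-O7 come?

Energies are electronic, at B3LYP-D3(BJ)/def2-SVP in the gas phase, counted from the minimum at the reactant end of the path; how far a bond has come means the share made of its change in Wiberg bond order between the path's two ends. This step's barrier is 29.6 kcal/mol and its reaction energy -14.4 kcal/mol. The saddle point in numbers: C8-C3 1.83 Å (bond order 0.55) and C5-O7 2.12 Å (bond order 0.29). There the two breaking bonds have come 54% of their way on the mean; in its class, 246 steps computed alike, the median is 54% and eight of ten lie between 53% and 55%: this step lies at that median. Of these steps the half with a reaction energy of -9.5 kcal/mol or under has its saddle points at a median of 54%, the other half at 54%: within a point of each other: in this class the two halves do not part; this step is of the more downhill half. Three classes, computed alike and ordered by their median reaction energies, each with that median and, behind it, the median of how far the bonds have come at its saddle points: a 1,5-electrocyclisation of an N-vinyl nitrile imine, 108 steps: -39.9 kcal/mol, 26%; this step's class, 246 steps: -9.5 kcal/mol, 54%; a loss of carbon monoxide from a pyrrole-2,3-dione to an imidoylketene, 227 steps: +38.0 kcal/mol, 74%. In 0 of every 100 steps of this step's class the bond that stands in C8-C3's place is further along at the saddle point than the one in C5-O7's, in 100 the other way round; in 0 the two are level or no call can be made; in this step C5-O7 is the further along. A next step of this step's class has one point to allow for around the class's median: eight of ten or more of its steps keep within that. At the more reliable ωB97M-V/def2-TZVP the median reaction energy for the 1,5-electrocyclisation of an N-vinyl nitrile imine would be about -51 kcal/mol in place of -39.9 kcal/mol. At ωB97M-V/def2-TZVP the median reaction energy for the loss of carbon monoxide from a pyrrole-2,3-dione to an imidoylketene would be about +29 kcal/mol in place of +38.0 kcal/mol.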